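`CO[C@@H:1]1[CH2:6][CH:3]=[N:2]1`

A methoxy group sits on C1 of `CO[C@@H:1]1[CH2:6][CH:3]=[N:2]1`, and one hydrogen completes that carbon, which is a stereocentre as drawn. C1 is also bonded to N2 and to C6. Next to C1 stands C6, a methylene carbon with two hydrogens and no other group. C3 carries one hydrogen and no other group, and it is joined to N2 by a double bond. N2 bears no hydrogen and no substituent; its only two bonds are those to its ring neighbours. The plain structure, `CO[C@@H]1CC=N1`, is a four-membered ring of three carbon atoms and one nitrogen atom, with one double bond in the ring and the methoxy group as its single substituent. No atom carries a formal charge, in the reactant or in the product.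

The whole change is `CO[C@@H:1]1[CH2:6][CH:3]=[N:2]1>>CO/[CH:1]=[N:2]/[CH:3]=[CH2:6]`. In this one step C6-C1 breaks, C6-C3 rises to a double bond, N2-C1 rises to a double bond and C3-N2 drops to a single bond. The product, `CO/[CH:1]=[N:2]/[CH:3]=[CH2:6]`, or in plain form `C=C/N=C/OC`, contains no ring: its chain runs from C1 through N2 and C3 to C6. The methoxy group stays on C1, which now carries that group and one hydrogen and is no longer a stereocentre. N2 stands between C1 and C3, and the vinyl group on N2 is made of C3 and C6. C3 keeps its one hydrogen, and C6 keeps its two as the methylene end of the chain. As drawn, the methoxy group and the vinyl group lie on opposite sides of the double bond at C1.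

A card of this reaction's class is counted over 46 reactions that we have computed ourselves, each with a path that joins its two ends; each is, as drawn, a four-electron ring opening of a 1-azetine; all of them are computed here along the path that forms the new carbon-nitrogen double bond in the (E) form, and start from a 1-azetine with a group at position 4, the saturated carbon on nitrogen. At ωB97M-V/def2-TZVP//B3LYP-D3(BJ)/def2-SVP in the gas phase, all energies are electronic; a barrier counts from the minimum at the reactant end of the path. From 26.7 kcal/mol to 34.4 kcal/mol run the middle eight tenths of the card's barriers; the median of all is 30.6 kcal/mol. How far such an estimate carries, the members show: left out in turn and given the median of the others, they are missed by 2.3 kcal/mol on the mean; for 59% of them the estimate lies within two kcal/mol. For this reaction the estimate, the median of the other members, is 30.6 kcal/mol. The barrier from the calculation itself is 23.0 kcal/mol. Among the card's barriers this one lies under the lower end of the span that holds eight of ten. At 7.6 kcal/mol too high, the estimate's miss is larger than the card's mean error of 2.3 kcal/mol. At the saddle point, for C6-C1 the card's middle eight tenths run from 2.06 Å to 2.11 Å, the card's estimate is 2.09 Å, the calculated length 2.04 Å. As judged by how far its bonds have changed, the saddle point is central.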